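Put yourself where the forecaster stood, class. You get a drawing, the bonds that change, the level and the medium, and the numbers of the calculation stay hidden from you. Here is the drawing: `CC(=O)OC[SiH2:1][C:6](C)=[O:8]>>CC(=O)OC[SiH2:1][O:8][C:6]C`.

The step drawn here, read from left to right, is a 1,2-shift of silicon from carbon to oxygen in an acylsilane.

Read the left side with me. An ester group hangs on a methylene carbon, that methylene sits on Si1, and Si1 also carries two hydrogens and the carbon C6. C6 bears a methyl group and a double bond to O8. Now look at the right side. The Si1-O8 bond forms, Si1-C6 breaks, and C6-O8 drops to a single bond. C6 ends up with two neighbours, O8 and the methyl carbon. The ester group and the methylene are drawn alike on both sides, so you can leave them alone.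

What can you do with that and no computer? The forecaster pictured Si1 bridging C6 and O8 at the transition state. It reasoned that silicon should move readily toward oxygen, because a silicon-oxygen bond would be far stronger than a silicon-carbon bond. It thought that the oxygen lone pair could begin to bond to silicon while the silicon-carbon bond would still be partly intact. Against that, the forecaster expected the step to be uphill in free energy. It reasoned that a carbon-oxygen double bond would be traded for a single bond and an electron-deficient carbon. It argued that the hydrogens on silicon should make silicon more electrophilic and the bridging easier. From that balance the forecaster inferred a figure for the barrier.

And the look of the saddle point? The forecaster reasoned that a product lying well above the reactant should make the transition state resemble the product, so it expected a late saddle point. It expected a strongly stretched Si1-C6, and it expected Si1-O8 to be already near its final length.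

Now open the calculation. Is there a saddle point connecting these two structures? The calculation locates one with a single imaginary frequency of 211i cm-1, and the path has a single stage.

How high is the climb? The level is ωB97M-V/def2-TZVP//B3LYP-D3(BJ)/def2-SVP in the gas phase and the energies are given in free energy (harmonic, 1 atm), unless something else is named; a barrier is counted from the minimum at the reactant end of the path. With that fixed, the barrier in free energy (harmonic, 1 atm) above the minimum at the reactant end of the path in the gas phase, always with the saddle point and the minima on both sides as optimised at B3LYP-D3(BJ)/def2-SVP, comes to 35.5 kcal/mol at B3LYP-D3(BJ)/def2-SVP, 31.1 kcal/mol at M06-2X/6-31G(d), 31.8 kcal/mol at PBE0-D3(BJ)/def2-TZVP, 36.0 kcal/mol at ωB97X-D/6-311+G(d,p) and 29.3 kcal/mol at ωB97M-V/def2-TZVP. The blind forecast of 27.0 kcal/mol for the barrier in free energy (harmonic, 1 atm) above the minimum at the reactant end of the path at ωB97M-V/def2-TZVP//B3LYP-D3(BJ)/def2-SVP in the gas phase came out 2.3 kcal/mol too low.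

What about the far end of the path? Across the whole step the calculation finds a reaction energy in free energy (harmonic, 1 atm) between the minima at the two ends of the path at ωB97M-V/def2-TZVP//B3LYP-D3(BJ)/def2-SVP in the gas phase that comes to 23.1 kcal/mol.

What happens with a continuum around the molecule? Going from the gas phase to a conductor-like polarizable continuum model of acetonitrile at B3LYP-D3(BJ)/def2-SVP, in electronic energy, raises the barrier, counted from the reactant at its lowest located minimum, by 1.2 kcal/mol. Going from the gas phase to a conductor-like polarizable continuum model of toluene at B3LYP-D3(BJ)/def2-SVP, in electronic energy, moves the barrier, counted from the reactant at its lowest located minimum, by 0.7 kcal/mol, which counts as about the same.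

Turn now to the geometry, and take the new bond to oxygen. The optimised saddle point has Si1-O8 at 1.89 Å at the transition state. The forecast of 1.88 Å for Si1-O8 came out 0.01 Å too short, which counts as a hit. The other end of the path has Si1-O8 at 1.77 Å at the product end of the path.

What about the link from silicon to carbon? The path opens with Si1-C6 at 1.96 Å at the reactant end of the path, and the saddle point stands at Si1-C6 at 2.05 Å at the transition state. The forecast of 2.30 Å for Si1-C6 came out 0.25 Å too long.

Distances are one measure, so let us take the electrons next. By bond order is meant the Wiberg bond order in the IAO basis, by charge the IAO charge, at B3LYP-D3(BJ)/def2-SVP. The saddle point has a bond order of 0.38 for Si1-O8 at the transition state, a bond order of 0.49 for Si1-C6 and a bond order of 1.61 for C6-O8.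

Look also at the two atoms that become bonded. The path opens with Si1 with a charge of 0.70 e at the reactant end of the path and O8 with a charge of -0.40 e. The saddle point carries Si1 with a charge of 0.92 e at the transition state and O8 with a charge of -0.47 e.

What does the motion over the saddle point look like? Si1-O8 makes up 47% of the stretching of the two forming and breaking bonds in the imaginary mode, and Si1-C6 makes up 53% of the stretching of the two forming and breaking bonds in the imaginary mode.

So how far has each bond come? Si1-O8 stands at 61% of its change in bond order at the transition state, and Si1-C6 stands at 44% of its change in bond order. At the transition state, Si1-O8 is further along than Si1-C6. On average the two forming and breaking bonds stand at 52% of their change in bond order at the transition state. The blind forecast that the transition state would be late does not hold: the saddle point is central.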